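The forecaster could see the structures, the bonds that change, the level, the medium and what was asked. It could see no number from the calculation. I start from the same drawing, and the step as drawn is `[N-:6]=[N+:2]=[O:5].CC(C)(C)OC(=O)[CH:7]=[CH2:4]>>CC(C)(C)OC(=O)[C@@H:7]1[N:6]=[N:2][O:5][CH2:4]1`.

The step drawn here, read from left to right, is a 1,3-dipolar cycloaddition of nitrous oxide to an alkene. Partner A is `[N-:6]=[N+:2]=[O:5]`, which bears N2, O5 and N6, and partner B is `[CH2:4]=[CH:7]C(=O)OC(C)(C)C`, which bears C4 and C7.

I read the labels before anything else. Partner A is a chain of three atoms, with N2 in the middle, N6 at one end and O5 at the other. Partner B has the double bond C4-C7. The ester group stands on C7, and C4 is the methylene end. What must happen? Two bonds form: O5-C4 and N6-C7. The two ends of the chain join the two alkene carbons, so a ring of five atoms closes: O5, N2, N6, C7 and C4. As drawn, O5-N2 drops to a single bond, and C4-C7 drops to a single bond. That much anyone can read off. Now for what the forecaster made of it.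

The forecaster reasoned that partner A would have to bend on the way to the transition state. It expected the frontier orbitals of the two partners to match poorly. It judged that the ester group would help little, because partner A would not be electron-rich. It also expected a further term in the free energy from bringing two molecules together. The forecaster concluded that all of this would push the barrier up.

For the new bonds, the forecaster argued, probably mistakenly, that N6 would be the more nucleophilic end of the bent partner; in nitrous oxide that end is usually the oxygen. It reasoned that the ester group on C7 would stabilise what develops there. It expected N6-C7 to be the shorter forming bond at the transition state. O5-C4 should lag, with O5 still relatively far from C4. The transition state as a whole should sit roughly midway along the path. It should look neither early nor product-like.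

I leave the forecast there and go to the saddle point itself. It comes with a single imaginary frequency of 462i cm-1. The path has a single stage. The mode spreads over both new bonds: of the stretching of the two forming bonds in the imaginary mode, O5-C4 makes up 52%.

How stretched are those bonds at the top? I start with the oxygen end. The optimised structure has O5-C4 measuring 1.98 Å at the transition state. The forecast of 2.35 Å for O5-C4 turned out 0.37 Å too long. Now the nitrogen end. Here the saddle point has N6-C7 measuring 2.06 Å. The forecast of 2.05 Å for N6-C7 turned out 0.01 Å too short, which counts as a hit. But the guess that N6-C7 would be the shorter forming bond did not hold. The finished ring gives the yardstick, with O5-C4 measuring 1.44 Å at the product end of the path and N6-C7 measuring 1.49 Å.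

Lengths alone do not give me the look of the transition state. I turn to the bond orders. By bond order is meant the Wiberg bond order in the IAO basis, by charge the IAO charge, at B3LYP-D3(BJ)/def2-SVP. The bond order of O5-C4 at the transition state, 0.40, and that of N6-C7, 0.41, are about the same. Inside partner A, the calculation has O5-N2 with a bond order of 1.37 at the transition state and N6-N2 with a bond order of 2.11. Partner B contributes C4-C7 with a bond order of 1.44. How far along is all that? On average the two forming bonds stand at 43% of their change in bond order. The blind forecast that the transition state would be central holds: this is a central transition state.

On to the energy. Unless something else is named, barriers are counted from the separated molecules and given in free energy (harmonic, 1 M), in the gas phase, at ωB97M-V/def2-TZVP//B3LYP-D3(BJ)/def2-SVP. I begin with what the two partners pay and what they get back. The 34.5 kcal/mol of electronic energy to distort partner A, the 7.9 kcal/mol of electronic energy to distort partner B and the electronic interaction energy of -19.7 kcal/mol between them add up to the barrier of 22.7 kcal/mol in electronic energy above the separated molecules at B3LYP-D3(BJ)/def2-SVP in the gas phase. The electronic distortion energy of partner A at B3LYP-D3(BJ)/def2-SVP in the gas phase, 34.5 kcal/mol, is larger than that of partner B, 7.9 kcal/mol.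

Does the medium move the climb? The barrier, counted from the separated molecules, falls by 1.1 kcal/mol on the way from the gas phase into the SMD (solvation model based on density) continuum model of acetonitrile, at B3LYP-D3(BJ)/def2-SVP, in electronic energy. For the other medium, the barrier, counted from the separated molecules, moves by 0.7 kcal/mol on the way from the gas phase into the SMD (solvation model based on density) continuum model of toluene, at B3LYP-D3(BJ)/def2-SVP, in electronic energy: the two values count as about the same. The step as a whole comes with a reaction energy of 3.5 kcal/mol in free energy (harmonic, 1 M) between the separate, relaxed molecules of the two sides at ωB97M-V/def2-TZVP//B3LYP-D3(BJ)/def2-SVP in the gas phase.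

One question remains: how high is the climb in free energy? One set of structures, the saddle point and the minima on both sides as optimised at B3LYP-D3(BJ)/def2-SVP, gives a barrier in free energy (harmonic, 1 M) above the separated molecules in the gas phase of 32.7 kcal/mol at B3LYP-D3(BJ)/def2-SVP, 35.6 kcal/mol at B3LYP-D3(BJ)/def2-TZVP, 36.7 kcal/mol at M06-2X/6-311+G(d,p), 32.7 kcal/mol at PBE0-D3(BJ)/def2-SVP and 37.2 kcal/mol at ωB97M-V/def2-TZVP. The blind forecast of 38.0 kcal/mol for the barrier in free energy (harmonic, 1 M) above the separated molecules at ωB97M-V/def2-TZVP//B3LYP-D3(BJ)/def2-SVP in the gas phase turned out 0.8 kcal/mol too high, which counts as a hit.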